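Starting from `COc1ccc([CH2:2][C:1][Cl:3])cc1`, two products can form, `COc1ccc(/C=C\Cl)cc1` and `COc1ccc(/C=C/Cl)cc1`: what separates the two paths, and which of them has the lower barrier?

The bond to make is H2-C1 and the bond to break is H2-C2, and the list is the same on both paths. In the reactant C1 has two neighbours only, C2 and Cl3, while C2 carries H2, a second hydrogen and the aromatic ring. The ring bears a methoxy group para to the side chain, and no atom of the ring or of the methoxy group stands among the reacting atoms. H2 moves from C2 to C1. C2-C1 rises to a double bond. In each product C2 and C1 then carry one hydrogen apiece, and C1 still carries the chlorine. Written with labels, the Z-alkene path is `COc1ccc([CH2:2][C:1][Cl:3])cc1>>COc1ccc(/[CH:2]=[CH:1]\[Cl:3])cc1` and the E-alkene path is `COc1ccc([CH2:2][C:1]Cl)cc1>>COc1ccc(/[CH:2]=[CH:1]/Cl)cc1`. Both paths go through the same changes of connection, and they differ in name and in the drawn arrangement around the new double bond: in the Z-alkene the chlorine and the ring stand on the same side of C2-C1, in the E-alkene on opposite sides.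

Three questions are open. How high is the barrier on each path, counted from their common reactant? How far apart do the two products lie in energy? And what sets the two transition states apart, in the moving hydrogen and in the charges on C2 and C1?

Take the barriers next. Barriers are counted from the reactant at its lowest located minimum; unless something else is named they are given in electronic energy, in the gas phase, at ωB97M-V/def2-TZVP//B3LYP-D3(BJ)/def2-SVP. Setting the Z-alkene path beside the E-alkene path, going from the Z-alkene path to the E-alkene path lowers the barrier in electronic energy above the reactant at its lowest located minimum at ωB97M-V/def2-TZVP//B3LYP-D3(BJ)/def2-SVP in the gas phase by 2.4 kcal/mol, from 9.3 kcal/mol to 6.9 kcal/mol. For the choice between the two, the E-alkene path is favoured over the Z-alkene path, of the paths computed.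

The second question concerns the products. As for these two alkenes, the reaction energy in electronic energy between the separate, relaxed molecules of the two sides at ωB97M-V/def2-TZVP//B3LYP-D3(BJ)/def2-SVP in the gas phase on the Z-alkene path, -59.6 kcal/mol, and that on the E-alkene path, -60.3 kcal/mol, are about the same.

The third question goes to the saddle points, and there the moving hydrogen comes before the two carbons. Charges are IAO charges and bond orders are Wiberg bond orders in the IAO basis, at B3LYP-D3(BJ)/def2-SVP. In the calculation, the two paths are about the same in the share of its change in bond order that H2-C1 has made, the share of its change in bond order that H2-C2 has made and the charge on H2, all at the transition state. What differs lies on the two carbons between which H2 travels. On C2, the carbon that H2 leaves, the charge on C2 at the Z-alkene transition state, -0.17 e, is more negative than that at the E-alkene transition state, -0.13 e. On C1, the carbon that receives H2, the charge on C1 at the E-alkene transition state, -0.29 e, is more negative than that at the Z-alkene transition state, -0.26 e.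

The barriers can also be read at the level used for the geometries. Read that way, the barrier in electronic energy above the reactant at its lowest located minimum at B3LYP-D3(BJ)/def2-SVP in the gas phase on the Z-alkene path, 8.2 kcal/mol, and that on the E-alkene path, 7.3 kcal/mol, are about the same.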